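`C=C[C:2]#[N+:1][O-:6].COC[C:3]#[N:9]`

Student: Which atoms of these two molecules end up bonded to each other, and what does each one carry into the product?

Tutor: Start from the ring of five atoms in which the bonds change, C2, N1, O6, C3 and N9, and from the reaction as drawn: `C=C[C:2]#[N+:1][O-:6].COC[C:3]#[N:9]>>C=C[c:2]1[n:1][o:6][c:3](COC)[n:9]1`. The step drawn here, read from left to right, is a 1,3-dipolar cycloaddition of a nitrile oxide to a cyano group. On the left stand two molecules. The nitrile oxide `C=C[C:2]#[N+:1][O-:6]` has C2 triple-bonded to N1, with a formal plus charge on N1 and a formal minus charge on O6. Its partner, methoxyacetonitrile `COC[C:3]#[N:9]`, holds its cyano group in C3 and N9, joined by a triple bond. On the right stands one molecule, `C=C[c:2]1[n:1][o:6][c:3](COC)[n:9]1`, an oxadiazole. Two bonds form. C2-N9 joins the carbon of the nitrile oxide to the nitrogen of the cyano group, and O6-C3 joins the oxygen of the nitrile oxide to the carbon of the cyano group. C2-N1 and N9-C3, both drawn triple on the reactant side, stand as ring bonds on the product side and are no longer triple. The formal charges on N1 and O6 are absent from the product as drawn. At the reacting atoms, C2 carries a vinyl group and C3 a methoxymethyl group.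

In this class two molecules become one; the level is B3LYP-D3(BJ)/def2-SVP in the gas phase, for geometries and harmonic frequencies too; both reaction energies are taken between the separate, relaxed molecules of the two sides, the reactant side's energy being taken off the product side's. For this step the calculation gives a reaction energy of -55.6 kcal/mol in electronic energy and of -51.0 kcal/mol with zero-point energy: its correction is +4.6 kcal/mol. Zero-point energy is what vibrations hold even at absolute zero; one molecule made from two has more vibrations than the two had together. Over all 22,029 computed steps in which two molecules become one, whatever their class, none larger than 28 non-hydrogen atoms, the middle one of the corrections is +4.5 kcal/mol; four in five stay between +3.4 kcal/mol and +5.6 kcal/mol; a step of an unknown class can go by this: add 4.5 kcal/mol to its electronic reaction energy, give or take 1.1 kcal/mol. That count is mostly of cycloadditions, though, and a whole class of any kind can lie outside its margin. Counting this class alone, 66 steps give a median correction of +4.1 kcal/mol, four in five between +3.7 kcal/mol and +5.3 kcal/mol; this step lies inside that range. On a further step of the class the estimate of the reaction energy with zero-point energy is its electronic reaction energy plus 4.1 kcal/mol, give or take 1.2 kcal/mol, as far as that range reaches from the median; the two margins come from how far the corrections scatter; the error of the level itself is in neither. For this step the count of molecules alone leads to -51.1 kcal/mol, the calculation to -51.0 kcal/mol: a gap of 0.1 kcal/mol, inside the count's margin of 1.1 kcal/mol. By the class's median, -55.6 kcal/mol plus 4.1 kcal/mol, the estimate for this step is -51.5 kcal/mol: a gap of 0.5 kcal/mol to the computed -51.0 kcal/mol, inside the class's margin of 1.2 kcal/mol; of the two the rule by the count of molecules lands nearer.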